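The forecaster could see the structures, the bonds that change, the level and the medium; it could see no number of the calculation. The step as drawn is `N#Cc1cccc([SiH2:5][CH2:9][C:6]#[N:7])c1>>N#Cc1cccc([SiH2:5][N:7]=[C:6]=[CH2:9])c1`. As drawn, from left to right, this step is a 1,3 shift of silicon from carbon to nitrogen in alpha-silyl nitriles.

What do the structures themselves say? In the reactant Si5 carries two hydrogens, an aryl ring with a cyano group of its own, and C9, which is joined to the nitrile carbon C6. In the product Si5 is bonded to N7, and C9 is a methylene end. Si5-N7 forms and Si5-C9 breaks.

How would the shift run, seen from the drawing alone? The forecaster pictured a cyclic arrangement in which silicon would be bonded to the departing carbon and the arriving nitrogen at once. It reasoned that silicon would tolerate such an arrangement far better than carbon would, and that this tolerance would make the shift accessible. The forecaster expected the bending at C6 away from the linear nitrile to cost energy.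

What would the transition state look like? The forecaster assumed that both partial bonds would be stretched to a comparable extent, and it concluded that the transition state would be central. The forecaster guessed a length for each of Si5-C9 and Si5-N7 at the transition state. It also guessed a value for the barrier.

How long is the breaking bond? The calculation starts from Si5-C9 measuring 1.92 Å at the reactant end of the path. Next comes Si5-C9 measuring 2.43 Å at the transition state. The forecast of 2.20 Å for Si5-C9 is 0.23 Å shorter than the calculated value.

And the bond that forms? Its computed end point is Si5-N7 measuring 1.75 Å at the product end of the path. Beside it stands Si5-N7 measuring 2.19 Å at the transition state; for this distance, the forecast of 2.05 Å for Si5-N7 is 0.14 Å shorter than the calculated value and counts as a hit.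

What of the bonding at the transition state? For this question, by bond order is meant the Wiberg bond order in the IAO basis, by charge the IAO charge, at B3LYP-D3(BJ)/def2-SVP. The computed structure has a bond order of 0.25 for Si5-N7 at the transition state and a bond order of 0.26 for Si5-C9. Along the chain stand a bond order of 1.35 for C9-C6 and a bond order of 2.29 for C6-N7. Si5-N7 has made 27% of its change in bond order, and Si5-C9 has made 72% of its change in bond order. On average the two forming and breaking bonds stand at 49% of their change in bond order. On the shape of the saddle, the blind forecast that the transition state would be central holds: the saddle point is central. At the transition state, Si5-N7 is less advanced than Si5-C9. The path has a single stage.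

Where does the charge sit? At silicon the calculation places Si5 with a charge of 0.81 e at the reactant end of the path beside Si5 with a charge of 0.96 e at the transition state. The nitrogen pair is N7 with a charge of -0.25 e at the reactant end of the path and N7 with a charge of -0.38 e at the transition state. At the methylene carbon stand C9 with a charge of -0.55 e at the reactant end of the path and C9 with a charge of -0.52 e at the transition state.

What remains is the energy. The level is B3LYP-D3(BJ)/def2-TZVP//B3LYP-D3(BJ)/def2-SVP in the gas phase, the energies are given in electronic energy and a barrier is counted from the minimum at the reactant end of the path, unless something else is named. The step comes with a 7.3 kcal/mol reaction energy in electronic energy between the minima at the two ends of the path at B3LYP-D3(BJ)/def2-TZVP//B3LYP-D3(BJ)/def2-SVP in the gas phase.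

What does a surrounding medium do to the climb? Going from the gas phase to a conductor-like polarizable continuum model of toluene at B3LYP-D3(BJ)/def2-SVP, in electronic energy, raises the barrier, counted from the reactant at its lowest located minimum, by 1.6 kcal/mol. Going from the gas phase to a conductor-like polarizable continuum model of acetonitrile at B3LYP-D3(BJ)/def2-SVP, in electronic energy, raises the barrier, counted from the reactant at its lowest located minimum, by 3.0 kcal/mol.

And how high is the climb across the functionals? Keeping the structures of the saddle point and of the minima on both sides as B3LYP-D3(BJ)/def2-SVP gave them, the barrier in electronic energy above the minimum at the reactant end of the path in the gas phase is 54.5 kcal/mol at B3LYP-D3(BJ)/def2-SVP, 52.9 kcal/mol at PBE0-D3(BJ)/def2-SVP, 51.4 kcal/mol at ωB97M-V/def2-TZVP, 56.9 kcal/mol at ωB97X-D/def2-SVP and 51.8 kcal/mol at B3LYP-D3(BJ)/def2-TZVP. The blind forecast of 36.0 kcal/mol for the barrier in electronic energy above the minimum at the reactant end of the path at B3LYP-D3(BJ)/def2-TZVP//B3LYP-D3(BJ)/def2-SVP in the gas phase lies 15.8 kcal/mol under the calculated value.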